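`COC[C:6]#[N+:2][CH-:3][C:5]1=[C:4]([CH3:9])CCCC1`

The bond to be made is H9-C6 and the bond to be broken is H9-C9, in the reaction `COC[C:6]#[N+:2][CH-:3][C:5]1=[C:4]([CH3:9])CCCC1>>COC/[CH:6]=[N:2]/[CH:3]=[C:5]1/CCCC[C:4]1=[CH2:9]`. The step drawn here, read from left to right, is a [1,6] shift of hydrogen from a methyl group, cis to the dipole on the far carbon of the vinyl group, to the nitrile carbon of a C-vinyl nitrile ylide, giving a 2-azatriene. In the reactant, C6 carries a methoxymethyl group and a triple bond to N2, which bears the formal positive charge. C3 bears the formal negative charge and one hydrogen, and it links N2 to C5. C5 and C4 are the doubly bonded pair of a six-membered carbocycle whose other four members are methylene groups. C4 also carries the methyl carbon C9, which holds H9. The product carries no formal charge. In it, the former H9 stands on C6, which has a double bond to N2, and C9 is a terminal methylene carbon with two hydrogens. C9-C4 rises to a double bond, C5-C3 rises to a double bond, and C4-C5 drops to a single bond. Both new double bonds lie outside the ring, on neighbouring ring atoms, and the one at C5 ends on C3, the carbon bonded to N2. All barriers rest on electronic energies from B3LYP-D3(BJ)/def2-SVP; every structure stays as optimised in the gas phase; a solvent model changes the energy alone; barriers are heights above the reactant at its lowest located minimum. For this step a barrier of 13.7 kcal/mol in the gas phase stands beside one of 15.0 kcal/mol in a conductor-like polarizable continuum model of acetonitrile; that makes a shift of +1.3 kcal/mol. Across the 166 steps counted in this class, the median of the shifts is +1.2 kcal/mol, and +0.8 kcal/mol to +1.5 kcal/mol is the span of eight in ten; this step belongs to those counted and lies within that span. Where a further step of this class comes in, add 1.2 kcal/mol to its barrier in the gas phase to estimate the one in the conductor-like model of acetonitrile, the margin being 0.4 kcal/mol, the farthest that the span runs from its median; the margin takes up the spread of the shift: how near a continuum model comes to a real solvent is another matter. On the present step 13.7 kcal/mol plus 1.2 kcal/mol comes out at 14.9 kcal/mol, while the conductor-like model of acetonitrile gives 15.0 kcal/mol, and that leaves 0.1 kcal/mol, inside the margin; without the 1.2 kcal/mol of the rule the gap is 1.3 kcal/mol.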